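The 3-cyanophenyl member: `N#Cc1cccc(/[C:2](=[CH:9]/[CH:6]=[CH2:3])[CH:7]=[CH2:5])c1>>N#Cc1cccc([C:2]2=[CH:7][CH2:5][CH2:3][CH:6]=[CH:9]2)c1`. The acetyl member: `CC(=O)/[C:2](=[CH:9]/[CH:6]=[CH2:3])[CH:7]=[CH2:5]>>CC(=O)[C:2]1=[CH:7][CH2:5][CH2:3][CH:6]=[CH:9]1`. As drawn, from left to right, either reaction is a 6 pi electrocyclic ring closure.

The 3-cyanophenyl member and the acetyl member share the same reacting chain of six carbons, running C3, C6, C9, C2, C7, C5. Double bonds at C3-C6, C9-C2 and C7-C5 alternate with single bonds at C6-C9 and C2-C7, and the chain ends, C3 and C5, are methylene carbons. In both reactions one new bond forms, C3-C5, and it joins the two ends of the chain. No bond between two atoms is lost outright. C3-C6, C9-C2 and C7-C5 each drop to a single bond, and C6-C9 and C2-C7 each rise to a double bond. The one group that differs stands on C2. In the 3-cyanophenyl member it is a benzene ring bonded to C2, with a cyano group in the meta position; in the acetyl member it is a carbonyl carbon bonded to C2 and bearing a methyl group. C2 is an inner atom of the chain: C7 lies between it and C5, and C9 and C6 lie between it and C3. Each product is a cyclohexadiene with a six-membered ring. There, C3 and C5 are the adjacent methylene carbons, and the group remains on C2.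

The geometries come from B3LYP-D3(BJ)/def2-SVP for both levels; the zero of both barriers is the reactant at its lowest located minimum; no lower barrier is named where the two lie within 1.0 kcal/mol; the kind of energy and the medium stay the same throughout: electronic energy, in the gas phase. At B3LYP-D3(BJ)/def2-SVP one finds a barrier of 26.6 kcal/mol for the 3-cyanophenyl member and of 23.7 kcal/mol for the acetyl member: the two lie 2.9 kcal/mol apart, and the acetyl member has the lower barrier. For the 3-cyanophenyl member the barrier at ωB97M-V/def2-TZVP is 29.2 kcal/mol, for the acetyl member it is 26.2 kcal/mol; the gap is 3.0 kcal/mol, and the lower barrier is the acetyl member's. From B3LYP-D3(BJ)/def2-SVP to ωB97M-V/def2-TZVP the 3-cyanophenyl member's barrier moves by +2.6 kcal/mol and the acetyl member's by +2.5 kcal/mol: the gap (the acetyl member's barrier less the 3-cyanophenyl member's) goes from -2.9 kcal/mol to -3.0 kcal/mol and so moves by 0.1 kcal/mol. Across 108 counted pairs of 88 reactions in this class, the same change of level moves a barrier by 2.4 kcal/mol in the median and a pair's gap by 0.7 kcal/mol, sizes without sign; eight of ten gaps move by 1.4 kcal/mol or less; where the gap is called at B3LYP-D3(BJ)/def2-SVP, in 74 pairs, the order holds at ωB97M-V/def2-TZVP in 47, turns in none and is too close to call in 27; this pair is one of those counted. When a further pair of the class is taken up, take the gap at B3LYP-D3(BJ)/def2-SVP as the estimate of the gap at ωB97M-V/def2-TZVP, usually to within 1.4 kcal/mol; against a gap's 0.7 kcal/mol, a barrier's own median move is 2.4 kcal/mol: twice as much or more; these numbers leave aside how near either level comes to the truth. Worked on this pair: a move of 0.1 kcal/mol, within the allowance of 1.4 kcal/mol; the order of the two holds, with the acetyl member the lower at B3LYP-D3(BJ)/def2-SVP as at ωB97M-V/def2-TZVP.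

How often such an estimate holds was counted on some computed cases of the class; for further cases it may hold less often.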